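`N/[CH:5]=[C:4](\O)[CH:7]=[O:6]`

Question: for the shift of the formyl hydrogen H7 in `N/[CH:5]=[C:4](\O)[CH:7]=[O:6]` to give `N[CH2:5][C:4](O)=[C:7]=[O:6]`, how high is the barrier, how long are the two partial bonds to H7 at the transition state, and where on the path does that transition state lie?

The forecaster thought at once of an intramolecular hydrogen shift across three carbon atoms. The drawn structures show what has to happen. H7 sits on the formyl carbon C7, which carries O6 and is bonded to C4. C4 bears the hydroxy group and is doubly bonded to C5, the carbon that carries the amino group. In the product the former H7 stands on C5. C7-H7 breaks. C5-H7 forms. C4-C5 drops to a single bond. C4-C7 rises to a double bond. The reacting atoms H7, C7, C4 and C5 make a ring of four atoms at the transition state.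

The forecaster reasoned that such a shift on one side of the carbon chain would have no allowed pericyclic route. It pictured the hydrogen bridging C5 and C7 over C4 in a tight four-membered arrangement, and it expected both partial bonds to be long there. The forecaster held that shifts of this kind should be among the hardest hydrogen migrations within one molecule. The two heteroatom groups were expected to give no help. The forecaster mistakenly argued that the amino group would make C5 welcome a proton-like hydrogen (an enamine's amino group does that for the far carbon, here C4), while it thought that the formyl hydrogen would leave as a hydride-like one. From its mistaken view of C5, the forecaster concluded that the two polarities would be ill suited to each other, and it expected a very high barrier.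

On geometry, the forecaster pictured the hydrogen roughly midway between its two carbons. It reasoned that the product should lie above the reactant, so that the transition state would lean somewhat toward the product. The forming bond was expected to be a little shorter than the breaking one, and the forecaster judged that the bridging motif would keep the difference small. Its guess for the position on the path was central.

Now the geometry from the calculation. At the start, the formyl carbon holds its hydrogen with a C7-H7 distance of 1.12 Å at the reactant end of the path. The saddle point shows C5-H7 at 1.52 Å and C7-H7 at 1.46 Å at the transition state, and it has a single imaginary frequency of 1230i cm-1. In that mode, C7-H7 makes up 56% of the stretching of the two forming and breaking bonds in the imaginary mode. The new bond ends with a C5-H7 distance of 1.11 Å at the product end of the path. On the course of the path, the path has a single stage.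

The next question is how far the bonds have changed at the saddle point. For what comes next, the charges are IAO charges and the bond orders are of Wiberg's kind, in the IAO basis, at B3LYP-D3(BJ)/def2-SVP. The calculation gives a C5-H7 bond order of 0.41 at the transition state and a C7-H7 bond order of 0.41. Along the carbon chain it gives a C4-C7 bond order of 1.46 and a C4-C5 bond order of 1.09. As a measure of overall advance, on average the two forming and breaking bonds stand at 49% of their change in bond order. The question of a proton-like or hydride-like hydrogen is one of charge: the calculation gives 0.09 e on H7 at the reactant end of the path and then 0.02 e on H7 at the transition state.

That leaves the energy. A convention is needed here: unless something else is named, an energy here is an electronic energy at ωB97M-V/def2-TZVP on geometries from B3LYP-D3(BJ)/def2-SVP in the gas phase, and a barrier is counted from the minimum at the reactant end of the path. For the climb to the four-membered saddle point the calculation gives a barrier of 70.3 kcal/mol in electronic energy above the minimum at the reactant end of the path at ωB97M-V/def2-TZVP//B3LYP-D3(BJ)/def2-SVP in the gas phase. Between the two ends it gives a reaction energy of 25.2 kcal/mol in electronic energy between the minima at the two ends of the path at ωB97M-V/def2-TZVP//B3LYP-D3(BJ)/def2-SVP in the gas phase.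

The verdicts can now be taken item by item. On the barrier: the blind forecast of 65.0 kcal/mol for the barrier in electronic energy above the minimum at the reactant end of the path at ωB97M-V/def2-TZVP//B3LYP-D3(BJ)/def2-SVP in the gas phase came out 5.3 kcal/mol too low. On the forming bond: the blind forecast of 1.40 Å for C5-H7 at the transition state came out 0.12 Å too short, which counts as a hit. On the breaking bond: the forecast of 1.50 Å for C7-H7 came out 0.04 Å too long, which counts as a hit. The guess that the forming bond would be the shorter one did not hold, however, as C5-H7 came out longer than C7-H7. On the place of the saddle point along the path: the blind forecast that the transition state would be central holds: this is a central transition state.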